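On the left of `C/[CH:2]=[N+:7](/C)[O-:4].FC(F)(F)[N:6]=[CH2:5]>>C[C@@H:2]1[N:7](C)[O:4][CH2:5][N:6]1C(F)(F)F`, one molecule carries a methyl group and a hydrogen on C2, and the other carries a trifluoromethyl group on N6. As drawn, from left to right, this step is a 1,3-dipolar cycloaddition of a nitrone to an imine.

In the nitrone, C2 is double-bonded to N7. N7 bears a methyl group and a formal positive charge, and it is also bonded to O4, which bears a formal negative charge. The reacting ends of this molecule are C2 and O4, with N7 between them. In the imine, N6 is double-bonded to C5, a methylene end with two hydrogens. Two bonds form: C2-N6, between the carbon end of the nitrone and the nitrogen of the imine, and O4-C5, between the oxygen end of the nitrone and the methylene carbon. C2-N7 drops to a single bond, and N6-C5 drops to a single bond. The product contains a five-membered ring made up of C2, N7, O4, C5 and N6, and N7 and O4 now carry no formal charge. C2 is a stereocentre bearing its methyl group, one hydrogen, N7 and N6, and C5 is a methylene group between O4 and N6.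

One level throughout, B3LYP-D3(BJ)/def2-SVP, geometries and harmonic frequencies included; 298.15 K, ideal gases at 1 atm each; in this class two molecules meet at the saddle point; each barrier is taken from the separated molecules. The path computed for this step runs through the exo saddle point, though the endo one is lower in energy. A free energy of activation holds more than the electronic barrier: the changes in zero-point energy and thermal enthalpy, and the entropy change times minus the temperature. +15.5 kcal/mol: that is the correction of this step, whose barrier is 3.0 kcal/mol in electronic energy and 18.5 kcal/mol in free energy. +14.4 kcal/mol is the entropy term by itself: where two molecules moved and turned freely, one unit does so at the saddle point, and the rest has become vibration. Four in five of 64 counted steps of the class show a correction from +14.4 kcal/mol to +15.8 kcal/mol, median +15.0 kcal/mol; this step's correction lies inside that range. To estimate a further step of this class, add 15.0 kcal/mol to its electronic barrier and expect to be within 0.8 kcal/mol, as for at least four in five counted steps. 3.0 kcal/mol plus 15.0 kcal/mol makes 18.0 kcal/mol; computed: 18.5 kcal/mol; the gap, 0.5 kcal/mol, lies inside the margin.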